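In `COC(=O)[CH2:2][C:6](C)(C)[S@:4](C)=[O:3]` the ester group sits on C2, and C2 also carries H2. The next carbon, C6, carries two methyl groups and the sulfur S4. S4 bears a methyl group and the oxygen O3. The whole step as drawn is `COC(=O)[CH2:2][C:6](C)(C)[S@:4](C)=[O:3]>>COC(=O)[CH:2]=[C:6](C)C.C[S:4][OH:3]`.

As drawn, from left to right, this step is a sulfoxide syn elimination.

H2-O3 forms, H2-C2 breaks and C6-S4 breaks, C2-C6 rises to a double bond, and S4-O3 drops to a single bond.

How hard should that be? The forecaster reasoned that H2 would be acidic next to the ester and that the charge developing on C2 would spread into the carbonyl. It also expected the C6-S4 bond to be weakened on a carbon with two methyl groups. The forecaster reasoned that these features should make this step easier than that of a plain alkyl sulfoxide. Against this, the forecaster judged that the cyclic arrangement and the weak base O3 would work against that ease. For the end point, the forecaster reasoned that trading a carbon-sulfur and a carbon-hydrogen bond for an oxygen-hydrogen bond and a carbon-carbon pi bond would cost energy. It expected conjugation of the new alkene with the ester to pull that cost down without removing it.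

Now for real figures: unless the sentence names something else, read every energy as electronic energy at ωB97M-V/def2-TZVP on geometries from B3LYP-D3(BJ)/def2-SVP in the gas phase and every barrier as measured from the reactant at its lowest located minimum. The climb to the saddle point comes out as a 25.7 kcal/mol barrier at ωB97M-V/def2-TZVP//B3LYP-D3(BJ)/def2-SVP in the gas phase, in electronic energy, above the reactant at its lowest located minimum. On the height of this climb, the blind forecast of 26.0 kcal/mol for the barrier in electronic energy above the reactant at its lowest located minimum at ωB97M-V/def2-TZVP//B3LYP-D3(BJ)/def2-SVP in the gas phase turned out 0.3 kcal/mol too high, which counts as a hit.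

A chemist planning a reaction seldom thinks in bare electronic energy, so the other kinds deserve a look. With zero-point energy included, the calculation has a 21.9 kcal/mol barrier at ωB97M-V/def2-TZVP//B3LYP-D3(BJ)/def2-SVP in the gas phase, in electronic energy with zero-point energy, above the reactant at its lowest located minimum.

The enthalpy of activation is the difference in enthalpy between the transition state and the reactant, the heat needed to reach the saddle point at constant pressure. Here that quantity is a 21.8 kcal/mol barrier at ωB97M-V/def2-TZVP//B3LYP-D3(BJ)/def2-SVP in the gas phase, in enthalpy, above the reactant at its lowest located minimum.

Free energy comes next, as a 21.6 kcal/mol barrier at ωB97M-V/def2-TZVP//B3LYP-D3(BJ)/def2-SVP in the gas phase, in free energy (harmonic, 1 atm), above the reactant at its lowest located minimum. Changing the standard state gives a 21.6 kcal/mol barrier at ωB97M-V/def2-TZVP//B3LYP-D3(BJ)/def2-SVP in the gas phase, in free energy (harmonic, 1 M), above the reactant at its lowest located minimum. The low modes get their own treatment in a 21.7 kcal/mol barrier at ωB97M-V/def2-TZVP//B3LYP-D3(BJ)/def2-SVP in the gas phase, in free energy (low modes after Grimme, 1 atm), above the reactant at its lowest located minimum, and the same treatment at the other standard state gives a 21.7 kcal/mol barrier at ωB97M-V/def2-TZVP//B3LYP-D3(BJ)/def2-SVP in the gas phase, in free energy (low modes after Grimme, 1 M), above the reactant at its lowest located minimum.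

Where does the count begin? The path itself starts from a minimum of its own, and that start gives a 24.4 kcal/mol barrier at ωB97M-V/def2-TZVP//B3LYP-D3(BJ)/def2-SVP in the gas phase, in electronic energy, above the minimum at the reactant end of the path.

Now to where the step leads. The step closes with a reaction energy of 6.8 kcal/mol at ωB97M-V/def2-TZVP//B3LYP-D3(BJ)/def2-SVP in the gas phase, in electronic energy, between the minima at the two ends of the path. The two ends also show a reaction energy of -2.6 kcal/mol at B3LYP-D3(BJ)/def2-SVP in the gas phase, in electronic energy, between the minima at the two ends of the path. The two sides come to a reaction energy of 15.2 kcal/mol at ωB97M-V/def2-TZVP//B3LYP-D3(BJ)/def2-SVP in the gas phase, in electronic energy, between the separate, relaxed molecules of the two sides.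

The blind forecast of 4.0 kcal/mol for the reaction energy in electronic energy between the separate, relaxed molecules of the two sides at ωB97M-V/def2-TZVP//B3LYP-D3(BJ)/def2-SVP in the gas phase turned out 11.2 kcal/mol too low.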